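`CS/[CH:6]=[CH:3]/[CH:4]=[CH2:9].CN(C)C(=O)[CH:8]=[CH2:7]`

Let us start with the bonds. C9-C7 forms and C6-C8 forms; those are the two new bonds, and nothing is marked as breaking. Alongside them, C9-C4 drops to a single bond, C3-C6 drops to a single bond, C7-C8 drops to a single bond, and C4-C3 rises to a double bond.

Who brings which atoms? The diene `[CH2:9]=[CH:4]/[CH:3]=[CH:6]/SC` carries C6, C3, C4 and C9 in a row, with a methylthio group on C6 and a plain methylene end at C9. The alkene `[CH2:7]=[CH:8]C(=O)N(C)C` brings C7, its methylene end, and C8, which bears the dimethylamide group. Written with labels, the step is `CS/[CH:6]=[CH:3]/[CH:4]=[CH2:9].CN(C)C(=O)[CH:8]=[CH2:7]>>CS[C@@H:6]1[CH:3]=[CH:4][CH2:9][CH2:7][C@H:8]1C(=O)N(C)C`. Look at the product `CS[C@@H:6]1[CH:3]=[CH:4][CH2:9][CH2:7][C@H:8]1C(=O)N(C)C`: C6 with its sulfur group and C8 with its amide group have become neighbours in a cyclohexene.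

What does the saddle point look like? The reacting atoms form a ring of six atoms there, the diene is s-cis, and the approach is exo. That saddle point, and the minima on both sides of it, were optimised at B3LYP-D3(BJ)/def2-SVP. Three other levels were then applied as single points on those same structures.

Now you need a convention before any energy appears: what follows is electronic energy at B3LYP-D3(BJ)/def2-SVP in the gas phase wherever nothing else is named, with each barrier counted from the separated molecules.

Here are the questions for you. How high is the barrier at the level of the geometries? And what does a change of level do to that number, with the structures left as they are?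

Take the shifts one level at a time. To begin, set against B3LYP-D3(BJ)/def2-SVP, PBE0-D3(BJ)/def2-TZVP//B3LYP-D3(BJ)/def2-SVP raises the barrier, counted from the separated molecules, by 1.9 kcal/mol, both in electronic energy in the gas phase. Next in the row, set against B3LYP-D3(BJ)/def2-SVP, ωB97M-V/def2-TZVP//B3LYP-D3(BJ)/def2-SVP raises the barrier, counted from the separated molecules, by 7.7 kcal/mol, both in electronic energy in the gas phase. And for the remaining level, set against B3LYP-D3(BJ)/def2-SVP, ωB97X-D/def2-TZVP//B3LYP-D3(BJ)/def2-SVP raises the barrier, counted from the separated molecules, by 8.5 kcal/mol, both in electronic energy in the gas phase.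

So what are the barriers themselves? In the same order of levels, the barrier in electronic energy above the separated molecules in the gas phase, always with the saddle point and the minima on both sides as optimised at B3LYP-D3(BJ)/def2-SVP, comes to 5.2 kcal/mol at B3LYP-D3(BJ)/def2-SVP, 7.1 kcal/mol at PBE0-D3(BJ)/def2-TZVP, 12.9 kcal/mol at ωB97M-V/def2-TZVP and 13.7 kcal/mol at ωB97X-D/def2-TZVP.

What about the other side of the step, the energy of reaction? The level of the geometries yields a reaction energy of -46.0 kcal/mol in electronic energy between the separate, relaxed molecules of the two sides at B3LYP-D3(BJ)/def2-SVP in the gas phase. The second level in our row has a reaction energy of -48.4 kcal/mol in electronic energy between the separate, relaxed molecules of the two sides at PBE0-D3(BJ)/def2-TZVP//B3LYP-D3(BJ)/def2-SVP in the gas phase. For the third, you find a reaction energy of -47.0 kcal/mol in electronic energy between the separate, relaxed molecules of the two sides at ωB97M-V/def2-TZVP//B3LYP-D3(BJ)/def2-SVP in the gas phase. The fourth comes out with a reaction energy of -45.4 kcal/mol in electronic energy between the separate, relaxed molecules of the two sides at ωB97X-D/def2-TZVP//B3LYP-D3(BJ)/def2-SVP in the gas phase.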